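Groups first, straight off the drawing: `COC=[C:7]=[O:6].C[C:3](Cl)=[C:1]=O>>CO/C=[C:7]1/[O:6][C:1](=O)[C@:3]1(C)Cl`. The step drawn here, read from left to right, is a [2+2] cycloaddition of two ketenes to a 4-alkylidene beta-lactone (the diketene type). The ketene on the left, `COC=[C:7]=[O:6]`, has a methoxy group on its end carbon, which also bears one hydrogen and is double-bonded to C7. C7 itself carries no substituent: it has one double bond to that end carbon and another to O6. The methoxy group therefore sits next to a reacting atom, one carbon away from C7. In the ketene on the right, `C[C:3](Cl)=[C:1]=O`, C3 bears a methyl group and a chlorine atom directly and is double-bonded to C1. C1 has a second double bond, to an oxygen with no label. That makes C3 the substituted end of this ketene and C1 its middle carbon, while C7 is the middle carbon of the other one.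

Two bonds form. C3-C7 joins the substituted end of the right-hand ketene to the middle carbon of the left-hand ketene. C1-O6 joins the middle carbon of the right-hand ketene to the oxygen of the left-hand ketene. C3-C1 drops to a single bond, and C7-O6 drops to a single bond. The unlabelled oxygen stays double-bonded to C1.

What is new in the product is a four-membered ring. C3 is now a saturated ring carbon with the methyl group and the chlorine atom, drawn with a defined configuration. C1 is the carbonyl carbon of the lactone, and C7 is double-bonded to the methoxy-bearing carbon outside the ring.

Both barriers are electronic energies in the gas phase, counted from the separated molecules, on geometries from B3LYP-D3(BJ)/def2-SVP. +3.3 kcal/mol: by so much this step's barrier moves from B3LYP-D3(BJ)/def2-SVP, 11.1 kcal/mol, to B3LYP-D3(BJ)/def2-TZVP, 14.4 kcal/mol. The 266 steps of its class computed alike show +2.5 kcal/mol in the median for that change, eight of ten between +1.2 kcal/mol and +3.4 kcal/mol: this step lies inside that span. A next step of this class computed alike: its barrier at B3LYP-D3(BJ)/def2-SVP plus the class's median, give or take 1.3 kcal/mol, is what to expect at B3LYP-D3(BJ)/def2-TZVP: it held in eight of ten or more of these steps. For this step too the sum came within the allowance: 13.6 kcal/mol, 0.8 kcal/mol from its barrier at B3LYP-D3(BJ)/def2-TZVP.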